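The bonds to be made and broken can be read from the reaction as drawn, `C=[CH:6][C:8](C)=[C:1](N)[NH2:5]>>C[C:8]#[C:1]N.C=[CH:6][NH2:5]`. One bond forms, N5-C6, and two bonds break, C8-C6 and C1-N5. C1-C8 is drawn double in the reactant and triple in the product `C[C:8]#[C:1]N`. In the reactant, C1 carries two amino groups, one of them through N5, and C8 carries a methyl group and the vinyl group attached through C6. The amino group of N5 leaves C1 and ends up on C6, and the vinyl fragment leaves C8. The second product, `C=[CH:6][NH2:5]`, holds exactly that pair, C6 and N5, joined to each other. The other amino group stays on C1, and the methyl group stays on C8. At the saddle point of this step, the reacting atoms N5, C6, C8 and C1 form a ring of four atoms.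

That saddle point and the minima on both sides were optimised at B3LYP-D3(BJ)/def2-SVP in gas phase, and every other level named here is a single point on those geometries. Three questions stay open. How high does the saddle point stand at each level? How far apart do the two ends of the path lie? And how far does each barrier stand from the one at the geometry's own level? Barriers are counted from the minimum at the reactant end of the path; unless something else is named they are given in electronic energy, in the gas phase, at B3LYP-D3(BJ)/def2-SVP.

On this basis the step has a barrier in electronic energy above the minimum at the reactant end of the path at B3LYP-D3(BJ)/def2-SVP in the gas phase that comes to 97.2 kcal/mol. The first single point leaves out the dispersion term and gives a barrier in electronic energy above the minimum at the reactant end of the path at B3LYP/def2-SVP//B3LYP-D3(BJ)/def2-SVP in the gas phase that comes to 96.2 kcal/mol. The remaining two levels replace both the functional and the basis set of the geometry's level. One of them yields a barrier in electronic energy above the minimum at the reactant end of the path at M06-2X/def2-TZVP//B3LYP-D3(BJ)/def2-SVP in the gas phase that comes to 96.2 kcal/mol. The other yields a barrier in electronic energy above the minimum at the reactant end of the path at ωB97M-V/def2-TZVP//B3LYP-D3(BJ)/def2-SVP in the gas phase that comes to 95.7 kcal/mol.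

Now the two ends of the path. In the same order of levels, the step has a reaction energy in electronic energy between the minima at the two ends of the path at B3LYP-D3(BJ)/def2-SVP in the gas phase that comes to 41.4 kcal/mol. Next comes a reaction energy in electronic energy between the minima at the two ends of the path at B3LYP/def2-SVP//B3LYP-D3(BJ)/def2-SVP in the gas phase that comes to 37.8 kcal/mol. The third entry is a reaction energy in electronic energy between the minima at the two ends of the path at M06-2X/def2-TZVP//B3LYP-D3(BJ)/def2-SVP in the gas phase that comes to 38.1 kcal/mol. The fourth is a reaction energy in electronic energy between the minima at the two ends of the path at ωB97M-V/def2-TZVP//B3LYP-D3(BJ)/def2-SVP in the gas phase that comes to 39.5 kcal/mol.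

The barriers can now be set against the geometry's own level, one at a time. Taking the dispersion term on its own, at B3LYP-D3(BJ)/def2-SVP, in electronic energy, the D3(BJ) dispersion term moves the barrier, counted from the minimum at the reactant end of the path, by 0.9 kcal/mol, which counts as about the same. For the next level in the series, going from B3LYP-D3(BJ)/def2-SVP to M06-2X/def2-TZVP//B3LYP-D3(BJ)/def2-SVP, in electronic energy in the gas phase, moves the barrier, counted from the minimum at the reactant end of the path, by 0.9 kcal/mol, which counts as about the same. Finally, going from B3LYP-D3(BJ)/def2-SVP to ωB97M-V/def2-TZVP//B3LYP-D3(BJ)/def2-SVP, in electronic energy in the gas phase, lowers the barrier, counted from the minimum at the reactant end of the path, by 1.5 kcal/mol.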